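I begin with what the forecaster could see. It had the structures, the bonds that change, the level, the medium and the question. It had none of the calculation's numbers. I put myself in the same place and write the step down.

`O=[c:7]1[o:8][c:5](-c2cccc(C3OCCO3)c2)[n:9][s:2]1>>O=[C:7]=[O:8].c1cc(C2OCCO2)cc([C:5]#[N+:9][S-:2])c1`

As drawn, from left to right, this step is a loss of carbon dioxide from a 1,3,4-oxathiazol-2-one to a nitrile sulfide.

I read the left side. The ring is five-membered. Going round it I meet S2, C7, O8, C5, N9 and then S2 again. C7 carries the exocyclic carbonyl oxygen. C5 carries the aryl ring, and that ring bears a dioxolane at its meta position. Two bonds break: C5-O8 and S2-C7. I read the right side. C7 and O8 leave with the carbonyl oxygen as carbon dioxide. C5, N9 and S2 stay joined in a chain. C5 and N9 share a triple bond there, N9 has a positive formal charge, and S2 has a negative one.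

Now the forecaster's reasoning. The forecaster reasoned that the ring had to be dismantled and that carbon dioxide had to be extruded. It thought the barrier must pay for that work. The forecaster expected C5-O8 to lead the cleavage, because O8 should be the better leaving partner for C5. It reasoned that S2-C7 should lag in relative terms and should still be stretched. It guessed a distance for each bond on that reasoning. The forecaster pictured the transition state midway between reactant and products, neither early nor late.

Now the calculation, one item at a time. I begin with the carbon-oxygen bond. The path opens with C5-O8 at 1.37 Å at the reactant end of the path. Next comes C5-O8 at 2.05 Å at the transition state. The forecast of 1.95 Å for C5-O8 was 0.10 Å too short, which counts as a hit.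

I take the sulfur-carbon bond now. The path opens with S2-C7 at 1.79 Å at the reactant end of the path. Next comes S2-C7 at 2.19 Å at the transition state. The forecast of 2.35 Å for S2-C7 was 0.16 Å too long.

The lengths are done. By bond order is meant the Wiberg bond order in the IAO basis, by charge the IAO charge, at B3LYP-D3(BJ)/def2-SVP.

I look at the breaking pair. The calculation has a bond order of 0.27 for C5-O8 at the transition state and a bond order of 0.52 for S2-C7. I look at the bonds that stay. Here I read a bond order of 2.22 for C5-N9 and a bond order of 1.55 for C7-O8.

How far has each breaking bond come? C5-O8 has covered 74% of the way to its product bond order. S2-C7 has covered 50% of the way to its product bond order. On average the two breaking bonds stand at 62% of their change in bond order. The blind forecast that the transition state would be central does not hold: this is a late transition state.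

What is the shape of the path? The path runs in one stage. The calculation adds a synchronicity of 0.81 at the transition state.

I check the charges, each atom beside its own starting value. For the ring oxygen I set a charge of -0.30 e on O8 at the reactant end of the path beside a charge of -0.43 e on O8 at the transition state. For sulfur I set a charge of 0.35 e on S2 at the reactant end of the path beside a charge of 0.11 e on S2 at the transition state. For the carbonyl carbon I set a charge of 0.37 e on C7 at the reactant end of the path beside a charge of 0.51 e on C7 at the transition state.

The energies remain. Unless something else is named, an energy here is an electronic energy with zero-point energy at ωB97M-V/def2-TZVP on geometries from B3LYP-D3(BJ)/def2-SVP in the gas phase, and a barrier is counted from the reactant at its lowest located minimum.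

I take the whole step. It carries a reaction energy of 19.3 kcal/mol in electronic energy with zero-point energy between the separate, relaxed molecules of the two sides at ωB97M-V/def2-TZVP//B3LYP-D3(BJ)/def2-SVP in the gas phase.

And the climb? The calculation gives a barrier of 39.1 kcal/mol in electronic energy with zero-point energy above the reactant at its lowest located minimum at ωB97M-V/def2-TZVP//B3LYP-D3(BJ)/def2-SVP in the gas phase. The blind forecast of 32.0 kcal/mol for the barrier in electronic energy with zero-point energy above the reactant at its lowest located minimum at ωB97M-V/def2-TZVP//B3LYP-D3(BJ)/def2-SVP in the gas phase was 7.1 kcal/mol too low.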